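At the reactant end of the path stand two molecules, and the reaction as drawn is `[CH-:4]=[NH2+:2].CNC(C)/C=[CH:8]/C>>CNC(C)/C=[C:8](/C)[CH2:4][NH2:2]`. In the small partner, `[CH-:4]=[NH2+:2]`, C4 carries one hydrogen and a formal negative charge. It is double-bonded to N2, which carries two hydrogens and a formal positive charge. In the other partner, `CNC(C)/C=[CH:8]/C`, C8 is an alkene carbon that bears a methyl group and H8. The other alkene carbon is joined to a carbon that bears a methyl group and a methylamino group.

What do the two sides of the arrow ask of these atoms? In the product, `CNC(C)/C=[C:8](/C)[CH2:4][NH2:2]`, C8 is bonded to C4, and the former H8 stands on C4. As drawn, C4 ends up between C8 and H8, with N2 attached to it as a neutral amino group. Two bonds form, C4-H8 and C4-C8. One bond breaks, C8-H8. C4-N2 drops to a single bond. The alkene double bond, both methyl groups and the methylamino group carry over as drawn.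

That leaves three things open. How high is the climb? Where along the path does the transition state lie? And do the bonds change together or one after the other?

On the way through the path, the level is B3LYP-D3(BJ)/def2-SVP in the gas phase and the energies are given in electronic energy, unless something else is named; a barrier is counted from the complex of the two partners. By bond order is meant the Wiberg bond order in the IAO basis.

The atoms to watch are C4, C8 and H8, and a point near the start of the stretch shows where they stand: at 2% of the stretch of the path in which the bonds change the electronic energy at B3LYP-D3(BJ)/def2-SVP in the gas phase is 3.4 kcal/mol above the complex of the two partners, with C4-H8 at 1.98 Å (bond order 0.06), C4-C8 at 2.73 Å (0.06), C8-H8 at 1.10 Å (0.87).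

The next thing to settle is the place of the saddle point. The transition state comes at 58% of the stretch of the path in which the bonds change, and judged by how far the bond changes have come, the transition state is central.

How do the three bonds stand at that place, with H8 shared out between the two carbons? At 58% of the stretch of the path in which the bonds change the electronic energy at B3LYP-D3(BJ)/def2-SVP in the gas phase is 20.8 kcal/mol above the complex of the two partners, with C4-H8 at 1.22 Å (bond order 0.62), C4-C8 at 2.23 Å (0.49), C8-H8 at 1.43 Å (0.31).

The height of the climb can now be settled. It comes out as a barrier in electronic energy above the complex of the two partners at B3LYP-D3(BJ)/def2-SVP in the gas phase that comes to 20.8 kcal/mol. Beside it stands a barrier in electronic energy above the complex of the two partners at ωB97M-V/def2-TZVP//B3LYP-D3(BJ)/def2-SVP in the gas phase that comes to 27.5 kcal/mol.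

Now the question of sequence: do the bonds change together or one after the other? The path runs in one stage. Bond by bond, C4-H8 reaches half of its change at 54% of the stretch of the path in which the bonds change, and C8-H8 reaches half of its change at 54% of that stretch. For the carbon-carbon bond, C4-C8 reaches half of its change at 59% of that stretch.

The saddle point itself allows the same comparison, pair by pair. At the transition state, C8-H8 and C4-H8 are about equally far along. At the transition state, C4-C8 is less advanced than C4-H8, and at the transition state, C4-C8 is less advanced than C8-H8.

The next place to look is on the far side of the saddle point, with the same three bonds in view and the hydrogen H8 as the atom to follow. At 76% of the stretch of the path in which the bonds change the electronic energy at B3LYP-D3(BJ)/def2-SVP in the gas phase is 4.9 kcal/mol above the complex of the two partners, with C4-H8 at 1.10 Å (bond order 0.91), C4-C8 at 2.15 Å (0.71), C8-H8 at 1.93 Å (0.03). The point at 76% of that stretch is not the path's end: its energy stands 59.9 kcal/mol above the minimum at the product end of the path. The calculation gives a reaction energy in electronic energy between the minima at the two ends of the path at B3LYP-D3(BJ)/def2-SVP in the gas phase that comes to -55.0 kcal/mol.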